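Look at the ring in `COB(OC)[C@@H:5]1[O:7][O:9][O:4][C@H:3]1C` with me. It is a five-membered ring made of two carbons and three oxygens in a row. C5 carries the dimethoxyboryl group, and C3 carries a methyl group. What has to happen for the ring to fall into two molecules? C5-C3 breaks and O9-O4 breaks. C3 and O4 leave as the aldehyde `CC=O`, while C5, O7 and O9 stay joined in `COB(/[CH:5]=[O+:7]\[O-:9])OC`, drawn with a positive formal charge on O7 and a negative one on O9.

What would you say about the energies from the drawing alone? A forecaster who saw only the structures reasoned that opening the ring and giving up a weak oxygen-oxygen link should pay for roughly what the charged three-atom fragment costs. The forecaster argued that the empty orbital on boron could take up electron density from C5, so that this product should be stabilised. It reasoned that the saddle point would share in that stabilisation, and that the methyl group should help the aldehyde side. It therefore expected a barrier below that of an unsubstituted ring of this kind, and it expected a reaction energy just on the releasing side of zero.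

Now you need a convention for the numbers: the level is ωB97M-V/def2-TZVP//B3LYP-D3(BJ)/def2-SVP in the gas phase and the energies are given in electronic energy, unless something else is named; a barrier is counted from the reactant at its lowest located minimum. For the climb to the saddle point the calculation finds a 24.8 kcal/mol barrier in electronic energy above the reactant at its lowest located minimum at ωB97M-V/def2-TZVP//B3LYP-D3(BJ)/def2-SVP in the gas phase. On the height of that climb, the blind forecast of 18.0 kcal/mol for the barrier in electronic energy above the reactant at its lowest located minimum at ωB97M-V/def2-TZVP//B3LYP-D3(BJ)/def2-SVP in the gas phase was 6.8 kcal/mol too low. The blind forecast of -2.0 kcal/mol for the reaction energy in electronic energy between the separate, relaxed molecules of the two sides at ωB97M-V/def2-TZVP//B3LYP-D3(BJ)/def2-SVP in the gas phase was 4.8 kcal/mol too low.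

Which other numbers describe the same saddle point? Walk through the kinds of energy one at a time. With the vibrations at rest included, going from electronic energy to electronic energy with zero-point energy at B3LYP-D3(BJ)/def2-SVP in the gas phase lowers the barrier, counted from the reactant at its lowest located minimum, by 2.0 kcal/mol. The enthalpy of activation is the difference in heat content between saddle point and reactant, thermal energy included. For it, going from electronic energy to enthalpy at B3LYP-D3(BJ)/def2-SVP in the gas phase lowers the barrier, counted from the reactant at its lowest located minimum, by 1.9 kcal/mol. Next in line is a 22.5 kcal/mol barrier in free energy (harmonic, 1 atm) above the reactant at its lowest located minimum at ωB97M-V/def2-TZVP//B3LYP-D3(BJ)/def2-SVP in the gas phase. Treating the low modes differently leaves you with a 22.5 kcal/mol barrier in free energy (low modes after Grimme, 1 atm) above the reactant at its lowest located minimum at ωB97M-V/def2-TZVP//B3LYP-D3(BJ)/def2-SVP in the gas phase. Changing the standard state, you arrive at a 22.5 kcal/mol barrier in free energy (harmonic, 1 M) above the reactant at its lowest located minimum at ωB97M-V/def2-TZVP//B3LYP-D3(BJ)/def2-SVP in the gas phase.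

And from where do you count? There is a second starting point on the path itself, and from it the computed value is a 23.6 kcal/mol barrier in electronic energy above the minimum at the reactant end of the path at ωB97M-V/def2-TZVP//B3LYP-D3(BJ)/def2-SVP in the gas phase. ωB97M-V/def2-TZVP puts the barriers of this class too high, and here B3LYP-D3(BJ)/def2-SVP happens to be the better guide: in the gas phase it gives this step an electronic barrier of 14.1 kcal/mol above the minimum at the reactant end of the path.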